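`Br[C:8]([CH:2]=[CH2:7])=[CH2:5].Clc1ccc(C[CH:1]=[O:9])cc1`

Bromine sits on C8, the internal carbon bonded to the methylene end C5 and to C2, and C2 in turn carries the methylene end C7. In the other molecule, the aldehyde carbon C1 bears O9, a hydrogen and a methylene group that links it to a chlorophenyl ring. The step as drawn is `Br[C:8]([CH:2]=[CH2:7])=[CH2:5].Clc1ccc(C[CH:1]=[O:9])cc1>>Clc1ccc(C[C@@H:1]2[CH2:5][C:8](Br)=[CH:2][CH2:7][O:9]2)cc1`. As drawn, from left to right, this step is a hetero-Diels-Alder reaction of a diene with a heterodienophile. Two bonds form, C5-C1 and C7-O9, and the product ring has six atoms. C5-C8, C2-C7 and C1-O9 each drop to a single bond, while C8-C2 rises to a double bond.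

From the structures one would expect the carbonyl group to be a reluctant partner with no acid to polarize it. The forecaster thought the unconjugated arylmethyl group would give the carbonyl little help. The bromine was expected to withdraw a little density from the diene and slightly slow the addition. For the overall balance, the forecaster reasoned that two pi bonds would be traded for two sigma bonds. That exchange should run downhill, but it should release less than an all-carbon analogue.

Energies are given in electronic energy at ωB97M-V/def2-TZVP//B3LYP-D3(BJ)/def2-SVP in the gas phase and a barrier is counted from the separated molecules, unless something else is named. For the exo saddle point, the calculation gives a barrier that comes to 23.1 kcal/mol in electronic energy above the separated molecules at ωB97M-V/def2-TZVP//B3LYP-D3(BJ)/def2-SVP in the gas phase. The blind forecast of 28.0 kcal/mol for the barrier in electronic energy above the separated molecules at ωB97M-V/def2-TZVP//B3LYP-D3(BJ)/def2-SVP in the gas phase proved 4.9 kcal/mol too high.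

The kind of energy comes next. Zero-point energy brings a barrier that comes to 25.3 kcal/mol in electronic energy with zero-point energy above the separated molecules at ωB97M-V/def2-TZVP//B3LYP-D3(BJ)/def2-SVP in the gas phase. Enthalpy gives a barrier that comes to 24.4 kcal/mol in enthalpy above the separated molecules at ωB97M-V/def2-TZVP//B3LYP-D3(BJ)/def2-SVP in the gas phase. With free energy comes a barrier that comes to 39.0 kcal/mol in free energy (harmonic, 1 atm) above the separated molecules at ωB97M-V/def2-TZVP//B3LYP-D3(BJ)/def2-SVP in the gas phase. The treatment of the low modes yields a barrier that comes to 40.0 kcal/mol in free energy (low modes after Grimme, 1 atm) above the separated molecules at ωB97M-V/def2-TZVP//B3LYP-D3(BJ)/def2-SVP in the gas phase. The standard state of a free energy for a dissolved species is the reference concentration at which that species is taken to stand. The harmonic treatment at the molar standard state gives a barrier that comes to 37.1 kcal/mol in free energy (harmonic, 1 M) above the separated molecules at ωB97M-V/def2-TZVP//B3LYP-D3(BJ)/def2-SVP in the gas phase. The low-mode treatment at that standard state gives a barrier that comes to 38.1 kcal/mol in free energy (low modes after Grimme, 1 M) above the separated molecules at ωB97M-V/def2-TZVP//B3LYP-D3(BJ)/def2-SVP in the gas phase.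

The geometries can then stay fixed while the level varies. Set side by side, on the geometries optimised at B3LYP-D3(BJ)/def2-SVP, the saddle point's and those of the minima on both sides, the barrier in electronic energy above the separated molecules in the gas phase comes to 17.1 kcal/mol at B3LYP-D3(BJ)/def2-SVP, 25.0 kcal/mol at B3LYP/6-31G(d), 15.2 kcal/mol at PBE0-D3(BJ)/def2-SVP, 17.9 kcal/mol at PBE0-D3(BJ)/def2-TZVP and 23.1 kcal/mol at ωB97M-V/def2-TZVP. Taken one at a time, going from B3LYP-D3(BJ)/def2-SVP to B3LYP/6-31G(d)//B3LYP-D3(BJ)/def2-SVP, in electronic energy in the gas phase, raises the barrier, counted from the separated molecules, by 7.9 kcal/mol. Next, going from B3LYP-D3(BJ)/def2-SVP to PBE0-D3(BJ)/def2-SVP//B3LYP-D3(BJ)/def2-SVP, in electronic energy in the gas phase, lowers the barrier, counted from the separated molecules, by 1.9 kcal/mol. Finally, going from B3LYP-D3(BJ)/def2-SVP to PBE0-D3(BJ)/def2-TZVP//B3LYP-D3(BJ)/def2-SVP, in electronic energy in the gas phase, moves the barrier, counted from the separated molecules, by 0.8 kcal/mol: the two values count as about the same.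

Continuum solvent models come last. Going from the gas phase to a conductor-like polarizable continuum model of toluene at B3LYP-D3(BJ)/def2-SVP, in electronic energy, raises the barrier, counted from the separated molecules, by 1.5 kcal/mol. Going from the gas phase to the SMD (solvation model based on density) continuum model of toluene at B3LYP-D3(BJ)/def2-SVP, in electronic energy, raises the barrier, counted from the separated molecules, by 1.2 kcal/mol. Going from the gas phase to a conductor-like polarizable continuum model of acetonitrile at B3LYP-D3(BJ)/def2-SVP, in electronic energy, raises the barrier, counted from the separated molecules, by 2.9 kcal/mol. Going from the gas phase to the SMD (solvation model based on density) continuum model of acetonitrile at B3LYP-D3(BJ)/def2-SVP, in electronic energy, raises the barrier, counted from the separated molecules, by 2.3 kcal/mol.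

The step leads to the six-membered ring `Clc1ccc(C[C@@H]2CC(Br)=CCO2)cc1`. The calculation reports a reaction energy of -30.2 kcal/mol in electronic energy between the separate, relaxed molecules of the two sides at ωB97M-V/def2-TZVP//B3LYP-D3(BJ)/def2-SVP in the gas phase. The blind forecast of -18.0 kcal/mol for the reaction energy in electronic energy between the separate, relaxed molecules of the two sides at ωB97M-V/def2-TZVP//B3LYP-D3(BJ)/def2-SVP in the gas phase proved 12.2 kcal/mol too high. The path has a reaction energy of -25.1 kcal/mol in electronic energy between the minima at the two ends of the path at ωB97M-V/def2-TZVP//B3LYP-D3(BJ)/def2-SVP in the gas phase. Its ends also show a reaction energy of -22.7 kcal/mol in electronic energy between the minima at the two ends of the path at B3LYP-D3(BJ)/def2-SVP in the gas phase.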